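On the board we have `N#CC/C=[C:5]1/[CH2:9][C:1](=O)[O:6]1>>N#CCC=[C:5]=[O:6].O=[C:1]=[CH2:9]`. The left-hand molecule holds a four-membered ring. In that ring C1 carries the carbonyl oxygen and is bonded to O6 and to the methylene C9. C5 is bonded to O6 and C9, and it carries an exocyclic double bond to a carbon with a chain that ends in the cyano group. The right-hand side has two molecules: `N#CCC=[C:5]=[O:6]` keeps C5 and O6 with the chain, and `[CH2:9]=[C:1]=O` keeps C1 and C9. As drawn, C9-C5 and C1-O6 break. C9-C1 rises to a double bond, and so does O6-C5.

The step drawn here, read from left to right, is a [2+2] cycloreversion of a 4-alkylidene beta-lactone to two ketenes.

From these structures the forecaster reasoned that C1-O6 would give way first because that bond would already be polarized toward O6. It argued that O6 could then build its new double bond to C5. It reasoned that C9-C5 would wait with no polarization to help it. The forecaster expected the second bond to break in a distinct later phase of the descent, so the path should run in two stages through a single saddle. The forecaster expected a transition state roughly midway along the path. The forecaster reasoned that breaking two sigma bonds would be costly, and it thought that the gain of two fragments would lower the cost.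

Now we turn to the calculation, in which energies are given in electronic energy at B3LYP-D3(BJ)/def2-SVP in the gas phase, unless something else is named, and a barrier is counted from the minimum at the reactant end of the path. Throughout, bond orders are Wiberg bond orders in the IAO basis.

We put our finger on C1-O6 and C9-C5, and at 25% of the stretch of the path in which the bonds change the electronic energy at B3LYP-D3(BJ)/def2-SVP in the gas phase is 34.3 kcal/mol above the minimum at the reactant end of the path, with C9-C5 at 1.53 Å (bond order 0.93), C1-O6 at 1.87 Å (0.54).

Where on this stretch does the transition state lie? The transition state comes at 52% of the stretch of the path in which the bonds change. The blind forecast that the transition state would be central holds: judged by how far the bond changes have come at the transition state, 56% on average (under 40% early, over 60% late), the transition state is central; the per cent of the stretch says where it lies on the way, which is another measure.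

How high is that saddle? For the climb we get a barrier in electronic energy above the minimum at the reactant end of the path at ωB97M-V/def2-TZVP//B3LYP-D3(BJ)/def2-SVP in the gas phase that comes to 46.5 kcal/mol. Beside it stands a barrier in electronic energy above the minimum at the reactant end of the path at B3LYP-D3(BJ)/def2-SVP in the gas phase that comes to 46.0 kcal/mol. The blind forecast of 36.0 kcal/mol for the barrier in electronic energy above the minimum at the reactant end of the path at B3LYP-D3(BJ)/def2-SVP in the gas phase was 10.0 kcal/mol too low.

Do C1-O6 and C9-C5 change together or one after the other? C1-O6 is half changed at 28% of the stretch of the path in which the bonds change, and C9-C5 is half changed at 68% of that stretch. On the sequence, the blind forecast that C1-O6 would change before C9-C5 along the path holds: along the path C9-C5 lags behind C1-O6. Turning to the shape of the path, the forecast that the path would run in two stages does not hold: the path has a single stage.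

On the other side of the saddle we return to C9-C5, and at 76% of the stretch of the path in which the bonds change the electronic energy at B3LYP-D3(BJ)/def2-SVP in the gas phase is 41.5 kcal/mol above the minimum at the reactant end of the path, with C9-C5 at 1.98 Å (bond order 0.36), C1-O6 at 2.76 Å (0.05).

The point at 76% of that stretch is not the path's end: its energy stands 14.6 kcal/mol above the minimum at the product end of the path. The calculation gives a reaction energy of 26.9 kcal/mol in electronic energy between the minima at the two ends of the path at B3LYP-D3(BJ)/def2-SVP in the gas phase.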